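I read the drawing first: `C[C@H]1[C@H](C(F)(F)F)[C@@H:2]2[CH:6]=[CH:1][C@H:3]1[C:5](=O)[O:9]2>>O=[C:5]=[O:9].C[C@H]1[C@H](C(F)(F)F)[CH:2]=[CH:6][CH:1]=[CH:3]1`. C2 carries the ring oxygen O9, and the carbon next to C2 carries the trifluoromethyl group. C3 carries the carbonyl carbon C5, and the carbon next to C3 carries the methyl group. The double bond C1-C6 links C3 and C2 on the other side. I count what must change. Two bonds break: C3-C5 and C2-O9. C5 keeps its carbonyl oxygen and O9, and O9-C5 rises to a double bond. C3-C1 and C6-C2 each rise to a double bond, and C1-C6 drops to a single bond. What remains is `C[C@@H]1C=CC=C[C@H]1C(F)(F)F`, a six-membered carbon ring with two double bonds, and what leaves is `O=C=O`.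

As drawn, from left to right, this step is a retro-Diels-Alder loss of carbon dioxide from the bicyclic adduct of a 2-pyrone and an alkene.

Now I ask the open questions. How high is the saddle point? What energy separates the two sides? How far apart do the levels put these numbers? I settle the geometry: the saddle point and the minima on both sides were optimised at B3LYP-D3(BJ)/def2-SVP, and every other level here is a single point on those geometries. Before any energy, I fix the setting, unless another is named: electronic energy, B3LYP-D3(BJ)/def2-SVP, the gas phase, with a barrier measured from the reactant at its lowest located minimum.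

I start at the geometry's own level. The saddle point comes out with a barrier of 32.5 kcal/mol at B3LYP-D3(BJ)/def2-SVP in the gas phase, in electronic energy, above the reactant at its lowest located minimum. Between the two sides I find a reaction energy of -2.2 kcal/mol at B3LYP-D3(BJ)/def2-SVP in the gas phase, in electronic energy, between the separate, relaxed molecules of the two sides.

Next I keep the basis set and change the functional. The calculation now gives a barrier of 37.8 kcal/mol at PBE0-D3(BJ)/def2-SVP//B3LYP-D3(BJ)/def2-SVP in the gas phase, in electronic energy, above the reactant at its lowest located minimum. For the two sides I write down a reaction energy of 5.1 kcal/mol at PBE0-D3(BJ)/def2-SVP//B3LYP-D3(BJ)/def2-SVP in the gas phase, in electronic energy, between the separate, relaxed molecules of the two sides. I note the shift: going from B3LYP-D3(BJ)/def2-SVP to PBE0-D3(BJ)/def2-SVP//B3LYP-D3(BJ)/def2-SVP, in electronic energy in the gas phase, raises the barrier, counted from the reactant at its lowest located minimum, by 5.3 kcal/mol.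

Last, I change functional and basis set at once. The saddle point now carries a barrier of 39.1 kcal/mol at ωB97M-V/def2-TZVP//B3LYP-D3(BJ)/def2-SVP in the gas phase, in electronic energy, above the reactant at its lowest located minimum. The two sides stand at a reaction energy of -0.9 kcal/mol at ωB97M-V/def2-TZVP//B3LYP-D3(BJ)/def2-SVP in the gas phase, in electronic energy, between the separate, relaxed molecules of the two sides. I note this shift too: going from B3LYP-D3(BJ)/def2-SVP to ωB97M-V/def2-TZVP//B3LYP-D3(BJ)/def2-SVP, in electronic energy in the gas phase, raises the barrier, counted from the reactant at its lowest located minimum, by 6.6 kcal/mol.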